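Which bonds have to be made and which are lost in the step `C/[N:7]=[N+:5](\C)[N-:6]C(=O)C(F)(F)F.COC[CH:1]=[CH2:4]>>COC[C@H:1]1[N:6](C(=O)C(F)(F)F)[N:5](C)[N:7](C)[CH2:4]1`?

As drawn, from left to right, this step is a 1,3-dipolar cycloaddition of an azimine to an alkene.

N7-C4 and N6-C1 are the two bonds to be made. N7-C4 is a new bond from the methyl-bearing end of the nitrogen chain to the unsubstituted methylene end of the alkene, and N6-C1 is a new bond from the acylated end of that chain to the substituted alkene carbon. N7-N5 drops to a single bond, and C4-C1 drops to a single bond. No pair of atoms bonded on the left is parted on the right.

The azimine on the left is an open chain of three nitrogens. N7 is one terminal atom of this chain, joined to N5 by a double bond. N5 is the central atom, carrying a methyl group of its own and a formal positive charge. N6 is the other terminal atom, carrying the formal negative charge and a trifluoroacetyl group, attached through its carbonyl carbon. The second molecule on the left is methyl allyl ether, in which C1 bears the methoxymethyl group.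

The product on the right is a single neutral molecule built on a saturated ring of five atoms, three adjacent nitrogens and two carbons. No atom of this ring carries a formal charge. C1 is a stereocentre in the product, and it is drawn with one configuration.

The two reaction energies told here are taken between the separate, relaxed molecules of the two sides, as the product side's energy less the reactant side's; the geometries, the harmonic frequencies and the energies all come from one level, B3LYP-D3(BJ)/def2-SVP in the gas phase; in this class two molecules become one. The electronic reaction energy of this step, -51.5 kcal/mol, becomes -46.6 kcal/mol with zero-point energy: the correction amounts to +4.9 kcal/mol. Every vibration keeps some energy even at absolute zero, its zero-point energy; one molecule made from two has more vibrations than the two had together. Over 22,029 computed steps of every class in which two molecules become one (up to 28 non-hydrogen atoms), the corrections have their median at +4.5 kcal/mol; +3.4 kcal/mol to +5.6 kcal/mol holds four in five; without a class to go by, the estimate is the electronic reaction energy plus 4.5 kcal/mol, give or take 1.1 kcal/mol. That count is mostly of cycloadditions, though, and a whole class of any kind can lie outside its margin. Among 232 counted steps of this class the median correction is +4.6 kcal/mol; +4.2 kcal/mol to +5.1 kcal/mol holds four in five; the step told here stands inside that range. The class's rule gives a further step's reaction energy with zero-point energy as its electronic reaction energy plus 4.6 kcal/mol, give or take 0.5 kcal/mol, that range's farthest reach from its median; such a margin covers the correction alone and says nothing of how accurate either reaction energy is. For this step the count of molecules alone leads to -47.0 kcal/mol, the calculation to -46.6 kcal/mol: a gap of 0.4 kcal/mol, inside the count's margin of 1.1 kcal/mol. With the class known, -51.5 kcal/mol plus 4.6 kcal/mol comes to -46.9 kcal/mol, which leaves 0.3 kcal/mol to the computed -46.6 kcal/mol, inside the class's margin of 0.5 kcal/mol; the nearer estimate is the class's.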